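`O[CH:9]=[O:3].[CH3:1][CH2:8][OH:10]`

Start with the ring, and count it with me. At the saddle point the reacting atoms form a ring of seven: C1, H1, O3, C9, H9, O10 and C8, and from C8 you are back at C1. Two molecules supply these atoms. The acid `O[CH:9]=[O:3]` brings O3, C9 and H9. The alcohol `[CH3:1][CH2:8][OH:10]` brings H1, C1, C8 and O10.

Now walk round the ring and ask of each link what becomes of it. C1-H1 breaks, and H1-O3 forms, so the carbonyl oxygen of the acid takes up a hydrogen from the methyl end of the alcohol. C9-H9 breaks, and O10-H9 forms, so the hydroxyl oxygen of the alcohol receives the hydrogen that stood on the acid's carbon. C8-O10 breaks, and with that O10 leaves as `[OH2:10]`. What remains of the alcohol? Its two carbons, as `[CH2:1]=[CH2:8]`, where C8-C1 rises to a double bond. What remains of the acid? A species drawn with charges, `[H]/[O+]=[C-:9]\[OH:3]`, in which C9-O3 drops to a single bond and the bond from C9 to the unnumbered oxygen rises to a double bond. That makes three bonds broken and two made, all in the same step.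

The saddle point and the minima on both sides were optimised at B3LYP-D3(BJ)/def2-SVP, and every other level takes over those geometries for a single point. How high is this barrier, and how does the number move when the level changes? You need a convention for that: unless something else is named, an energy here is an electronic energy at B3LYP-D3(BJ)/def2-SVP in the gas phase, and a barrier is counted from the separated molecules.

At the geometry's own level the calculation gives a barrier of 70.3 kcal/mol in electronic energy above the separated molecules at B3LYP-D3(BJ)/def2-SVP in the gas phase. Take the same functional with its dispersion term removed, and the calculation gives a barrier of 73.6 kcal/mol in electronic energy above the separated molecules at B3LYP/def2-SVP//B3LYP-D3(BJ)/def2-SVP in the gas phase. The next functional, with its own basis set, gives a barrier of 78.6 kcal/mol in electronic energy above the separated molecules at M06-2X/def2-TZVP//B3LYP-D3(BJ)/def2-SVP in the gas phase. The last one gives a barrier of 76.8 kcal/mol in electronic energy above the separated molecules at ωB97M-V/def2-TZVP//B3LYP-D3(BJ)/def2-SVP in the gas phase.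

And where does the step end in energy? The calculation gives a reaction energy of 67.9 kcal/mol in electronic energy between the separate, relaxed molecules of the two sides at B3LYP-D3(BJ)/def2-SVP in the gas phase. Next to it stands a reaction energy of 66.2 kcal/mol in electronic energy between the separate, relaxed molecules of the two sides at B3LYP/def2-SVP//B3LYP-D3(BJ)/def2-SVP in the gas phase. Then you have a reaction energy of 60.0 kcal/mol in electronic energy between the separate, relaxed molecules of the two sides at M06-2X/def2-TZVP//B3LYP-D3(BJ)/def2-SVP in the gas phase. The fourth value is a reaction energy of 58.5 kcal/mol in electronic energy between the separate, relaxed molecules of the two sides at ωB97M-V/def2-TZVP//B3LYP-D3(BJ)/def2-SVP in the gas phase.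

Now the shifts of the barrier, in the same order of levels. For the dispersion term, at B3LYP-D3(BJ)/def2-SVP, in electronic energy, the D3(BJ) dispersion term lowers the barrier, counted from the separated molecules, by 3.3 kcal/mol. For the second functional, going from B3LYP-D3(BJ)/def2-SVP to M06-2X/def2-TZVP//B3LYP-D3(BJ)/def2-SVP, in electronic energy in the gas phase, raises the barrier, counted from the separated molecules, by 8.4 kcal/mol. For the third, going from B3LYP-D3(BJ)/def2-SVP to ωB97M-V/def2-TZVP//B3LYP-D3(BJ)/def2-SVP, in electronic energy in the gas phase, raises the barrier, counted from the separated molecules, by 6.5 kcal/mol.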